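In `CC(=O)[C:6]1=[CH:5][C@@H:3](c2ccccc2)[N:8]=[N:2][CH2:9]1>>CC(=O)[C:6](/[CH:5]=[CH:3]\c1ccccc1)=[CH2:9].[N:8]#[N:2]`, the reactant carries a phenyl group and one hydrogen on C3, which is bonded to N8, and an acetyl group on C6, which is bonded to C9 and C5. As drawn, from left to right, this step is a retro-Diels-Alder loss of dinitrogen from a 3,6-dihydropyridazine to a diene. The reactant is a six-membered ring of four carbons and two nitrogens, in the sequence N2, N8, C3, C5, C6, C9. Its two double bonds are N2-N8 and C5-C6, and the carbonyl carbon of the acetyl group is attached directly to C6. C5 bears one hydrogen, and C9 is a methylene group bonded to N2. C3 is a stereocentre. Two bonds break, C3-N8 and C9-N2, each joining a ring carbon to a ring nitrogen. N2 and N8 leave as dinitrogen, a separate molecule, in which N2-N8 is drawn as a triple bond. In the organic product, C3-C5 rises to a double bond, drawn cis, with the phenyl group on C3 and C6 on C5 on the same side. C6-C9 rises to a double bond at the methylene end. C5-C6 drops to a single bond and joins the two new double bonds of the open-chain diene. The stereocentre is gone in the product, where C3 is an alkene carbon bearing one hydrogen and the phenyl group. Each barrier stands above the reactant at its lowest located minimum; every structure stays as optimised in the gas phase; a solvent model changes the energy alone; the level is B3LYP-D3(BJ)/def2-SVP throughout, and the kind of energy is electronic. In the gas phase this step's barrier is 7.4 kcal/mol; in a conductor-like polarizable continuum model of acetonitrile it is 9.3 kcal/mol: the change of medium shifts the barrier by +1.9 kcal/mol. Looking at all 345 counted steps of this class, the median of the shifts is +1.9 kcal/mol, and +0.8 kcal/mol to +2.3 kcal/mol is the span of eight in ten; this step, itself counted, lies within that span. Turning to a further step of this class, add 1.9 kcal/mol to its barrier in the gas phase to estimate the one in the conductor-like model of acetonitrile, plus or minus 1.1 kcal/mol (so far does the span reach from its median); the margin takes up the spread of the shift: how near a continuum model comes to a real solvent is another matter; at 1.1 kcal/mol the margin is over half of the median's 1.9 kcal/mol: the rule says which way the barrier shifts rather than how far. Put to this step, the rule gives 7.4 kcal/mol plus 1.9 kcal/mol, or 9.3 kcal/mol: to the tenth the barrier computed in the conductor-like model of acetonitrile; with nothing added the gap would be 1.9 kcal/mol.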